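The forecaster had the two drawn structures, the list of bonds that change, and the method to be used. It had no computed number of any kind. The reactant is `C/[C:8](O)=[C:2](/N)[CH2:4][OH:6]` and the product is `C=C(N)C(C)(O)O`.

What do the drawings alone say? O6 is the oxygen of a hydroxyl group on the methylene carbon C4. C4 is joined to C2, which carries the amino group, and C2 is double-bonded to C8, which carries a methyl group and a hydroxyl group of its own. In the step C4-O6 breaks and C8-O6 forms. The hydroxyl group thus moves from one end of a three-carbon chain to the other, and the four reacting atoms C4, C2, C8 and O6 form a ring at the transition state.

How costly should such a shift be? The forecaster reasoned that a four-centre migration of this kind would lack a smooth path and would carry a heavy price. It pictured the oxygen leaving C4 as something close to hydroxide, kept near an allyl-type cation until it would rejoin at C8. The forecaster argued that the hydroxyl group on C8 should stabilise positive charge at that terminus, and that the methyl group would add a little. The amino group on C2 was expected to contribute little to the transition state. The forecaster concluded that the barrier should lie above that of ordinary polar additions but below that of a plain homolysis.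

How should the saddle point look? The forecaster expected the oxygen to bridge C4 and C8. It reasoned that charge at C8 would draw the oxygen closer, so that the forming bond should be somewhat the shorter of the two. With the carbon skeleton thought to be midway between the two placements of the double bond, the forecaster judged that the transition state would be central.

Now the geometry. The optimised saddle point has C8-O6 measuring 2.29 Å at the transition state. The forecast of 2.00 Å for C8-O6 came out 0.29 Å too short.

The bond that breaks starts with C4-O6 measuring 1.43 Å at the reactant end of the path, and the saddle point shows C4-O6 measuring 2.21 Å at the transition state. On this distance, the forecast of 2.10 Å for C4-O6 came out 0.11 Å too short, which counts as a hit. But the guess that the forming bond would be the shorter of the two did not hold.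

How high is the climb? A convention comes in here: energies are given in electronic energy at ωB97M-V/def2-TZVP//B3LYP-D3(BJ)/def2-SVP in the gas phase, unless something else is named, and a barrier is counted from the minimum at the reactant end of the path. The calculation gives a barrier of 59.7 kcal/mol in electronic energy above the minimum at the reactant end of the path at ωB97M-V/def2-TZVP//B3LYP-D3(BJ)/def2-SVP in the gas phase. In energy, then, the blind forecast of 46.0 kcal/mol for the barrier in electronic energy above the minimum at the reactant end of the path at ωB97M-V/def2-TZVP//B3LYP-D3(BJ)/def2-SVP in the gas phase came out 13.7 kcal/mol too low.

How far have the bonds come? For what follows, charges are IAO charges and bond orders are Wiberg bond orders in the IAO basis, at B3LYP-D3(BJ)/def2-SVP. In these terms C8-O6 stands at 28% of its change in bond order at the transition state, while C4-O6 stands at 64% of its change in bond order. Over both, the two forming and breaking bonds have made 46% of their change in bond order on average. As to the place of the saddle point on the path, the blind forecast that the transition state would be central holds: the saddle point is central.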